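The groups on and next to the reacting atoms can be read off the drawn reaction: `C1COC(/[CH:5]=[CH:6]/[CH2:8][N:2]=[N+:7]=[N-:9])O1>>C1COC([C@@H:5]([N:9]=[N+:7]=[N-:2])[CH:6]=[CH2:8])O1`. As drawn, from left to right, this step is a [3,3]-sigmatropic shift of an allylic azide (Winstein rearrangement).

What sits at the reacting atoms of the reactant? The molecule holds a five-membered ring of three carbons and two oxygens, a dioxolane, and the ring carbon between the two oxygens carries an open chain. C5 is bonded to that ring carbon and bears one hydrogen. C5 and C6 share a trans double bond. C8 is a methylene group that bears the azide through N2. The azide runs from N2 through N7 to the terminal N9, with the positive formal charge on N7 and the negative one on N9.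

Which bonds change, and what is new in the product? N9-C5 forms, and C5 becomes a stereocentre bearing the azide, one hydrogen, C6 and the ring carbon. N2-C8 breaks, and C8 is left as a methylene end. C8-C6 rises to a double bond, and C6-C5 drops to a single bond. N2 is now the terminal nitrogen and carries the negative formal charge.

Measured from the reactant at its lowest located minimum, the two barriers share one level, B3LYP-D3(BJ)/def2-SVP in the gas phase, which also gave geometries and harmonic frequencies; in this class one molecule passes through the saddle point. No vibration is ever at rest; what all of them keep at absolute zero is the zero-point energy, and its change enters the barrier. This step's barrier: 24.4 kcal/mol in electronic energy, 23.2 kcal/mol with zero-point energy; the correction is -1.2 kcal/mol. Four in five of 71 counted steps of the class show a correction from -1.6 kcal/mol to -1.1 kcal/mol, median -1.4 kcal/mol; this step's correction lies inside that range. With 1.4 kcal/mol taken off, the electronic barrier met the barrier with zero-point energy within 0.3 kcal/mol in at least four of five counted steps; the same serves for a further step of the class. What the median correction gives here, 23.0 kcal/mol, misses the computed 23.2 kcal/mol by 0.2 kcal/mol: inside the margin.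

How often such an estimate holds was counted on some computed cases of the class; for further cases it may hold less often.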